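`CC(=O)OCc1ccc[c:3]([N:8]=[N+:1]=[N-:6])[n:7]1`

One bond to make, N7-N6, and none to break as drawn. N7 is the ring nitrogen of a pyridine and N6 is the terminal nitrogen of an azide, and the whole change is written `CC(=O)OCc1ccc[c:3]([N:8]=[N+:1]=[N-:6])[n:7]1>>CC(=O)OCc1ccc[c:3]2[n:8][n:1][n:6][n:7]12`.

The reactant, `CC(=O)OCc1cccc(N=[N+]=[N-])n1`, is one six-membered ring with five carbons and one nitrogen, carrying two substituents. Label by label it is `CC(=O)OCc1ccc[c:3]([N:8]=[N+:1]=[N-:6])[n:7]1`. C3 is the ring carbon bonded directly to N7, and it carries the azide chain, which runs from C3 to N8, then N1, then N6. As drawn, that chain has a formal plus on N1 and a formal minus on N6. The other ring carbon bonded to N7 has no label. It carries the second substituent, an acetoxymethyl group: a methylene attached to the oxygen of an acetate ester. The three ring carbons between that position and C3 each hold one hydrogen.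

N7-N6 closes the new ring, and C3-N8 gains double-bond character in the same step. N1-N6 stays in the chain as a link of the new ring.

The product, `CC(=O)OCc1cccc2nnnn12`, has a five-membered ring fused to a six-membered ring, and it has no formal charges as drawn. With labels it is `CC(=O)OCc1ccc[c:3]2[n:8][n:1][n:6][n:7]12`. The new ring runs C3, N8, N1, N6, N7: four nitrogens and one carbon. C3 and N7 are the two atoms shared by both rings. The acetoxymethyl group stays on its original carbon, which is still bonded to N7, and N7 now also carries N6. The ester itself is untouched, and the three ring hydrogens stay where they were.

As drawn, this reaction is an azide-tetrazole ring closure; a card of that class is counted over 40 such reactions that we have computed ourselves, each with a path that joins its two ends; all of them start from a 2-azidopyridine with a group at position 6. Energies are electronic energies at ωB97M-V/def2-TZVP//B3LYP-D3(BJ)/def2-SVP in the gas phase; a barrier counts from the minimum at the reactant end of the path. The card's barriers have a median of 20.2 kcal/mol; eight of ten lie between 19.6 kcal/mol and 22.3 kcal/mol. Tried on its own members, each left out in turn, the median of the others misses the calculated barrier by 0.9 kcal/mol on the mean; 88% of these estimates lie within two kcal/mol. For this reaction the estimate, the median of the other members, is 20.2 kcal/mol. The barrier from the calculation itself is 19.8 kcal/mol. That lies inside the span of the card's middle eight tenths. The estimate is 0.4 kcal/mol too high; this miss is smaller than the card's mean error, 0.9 kcal/mol. At the saddle point, N7-N6 measures 1.89 Å to 1.98 Å in eight of ten of the card's reactions, 1.96 Å by the card's estimate and 1.97 Å in the calculation. As judged by how far its bonds have changed, the saddle point is early.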